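Begin with what the forecaster could see: two structures, the bonds that change, the level and the medium. It could see no number of the calculation. You start from the same place, so look at the step as drawn: `[CH:3]#[N+:7][CH2-:1].CO[C:5]#[C:4]C>>CO[C:5]1=[C:4](C)[CH2:1][N:7]=[CH:3]1`. The step drawn here, read from left to right, is a 1,3-dipolar cycloaddition of a nitrile ylide to an alkyne. Partner A is `[CH:3]#[N+:7][CH2-:1]`, which bears C1, C3 and N7, and partner B is `C[C:4]#[C:5]OC`, which bears C4 and C5.

Read the drawing carefully before you reason about it. In partner A, C3 carries one hydrogen and a triple bond to N7, which bears a positive charge. On the other side of N7 sits C1, a methylene end with a negative charge. In partner B, a triple bond joins C5, which carries the methoxy group, to C4, which carries the methyl group. Two bonds form, C3-C5 and C1-C4. The molecule on the right of the arrow is a five-membered ring with one nitrogen in it.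

What should such a pair do? The forecaster reasoned that the methoxy group on C5 and the methyl group on C4 made the alkyne electron-rich. It thought a nucleophilic ylide would be poorly matched to such a partner. In the forecaster's view neither new bond would enjoy a strong donor-acceptor match, which should push the barrier up. The forecaster argued that the dipole was very reactive and the step strongly exothermic, so that should pull the barrier back down. The forecaster concluded with one figure for the barrier.

And the two new bonds? The forecaster reasoned that C1 was the most reactive centre of the dipole, which is probably mistaken, since in a simple nitrile ylide that centre is usually the nitrile carbon, C3. On the forecaster's premise, C1-C4 should be the shorter of the two forming bonds at the saddle point, with C3-C5 the longer. Strong exothermicity should also place the transition state early.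

Now turn to the calculation, and take its convention with you: unless something else is named, an energy here is an electronic energy at ωB97M-V/def2-TZVP on geometries from B3LYP-D3(BJ)/def2-SVP in the gas phase, and a barrier is counted from the complex of the two partners.

How high is the climb, then? The calculation arrives at a 14.6 kcal/mol barrier in electronic energy above the complex of the two partners at ωB97M-V/def2-TZVP//B3LYP-D3(BJ)/def2-SVP in the gas phase. The blind forecast of 13.0 kcal/mol for the barrier in electronic energy above the complex of the two partners at ωB97M-V/def2-TZVP//B3LYP-D3(BJ)/def2-SVP in the gas phase was 1.6 kcal/mol too low, which counts as a hit. For the step as a whole you get a reaction energy in electronic energy between the minima at the two ends of the path at ωB97M-V/def2-TZVP//B3LYP-D3(BJ)/def2-SVP in the gas phase that comes to -97.1 kcal/mol.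

What does the motion across the top of the climb look like? The calculation finds a single imaginary frequency of 375i cm-1. C3-C5 makes up 62% of the stretching of the two forming bonds in the imaginary mode, and C1-C4 makes up 38% of the stretching of the two forming bonds in the imaginary mode.

Next come the distances, one bond at a time. On the nitrile side you find C3-C5 measuring 2.32 Å at the transition state. The forecast of 2.45 Å for C3-C5 was 0.13 Å too long, which counts as a hit. On the methylene side you find C1-C4 measuring 2.67 Å. The forecast of 2.30 Å for C1-C4 was 0.37 Å too short. Set side by side, C1-C4 at the transition state, 2.67 Å, is longer than C3-C5, 2.32 Å. For scale, look at C3-C5 measuring 1.48 Å at the product end of the path and C1-C4 measuring 1.51 Å.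

Which pair of frontier orbitals stands closer? Here you have the HOMO of partner B at -6.2 eV at B3LYP-D3(BJ)/def2-SVP, facing the LUMO of partner A at -0.5 eV at B3LYP-D3(BJ)/def2-SVP. The gap from the HOMO of partner B to the LUMO of partner A at B3LYP-D3(BJ)/def2-SVP, 5.7 eV, is smaller than the gap from the HOMO of partner A to the LUMO of partner B at B3LYP-D3(BJ)/def2-SVP, 7.3 eV.

Before you read charges and bonds, you need one more convention: by bond order is meant the Wiberg bond order in the IAO basis, by charge the IAO charge, at B3LYP-D3(BJ)/def2-SVP. Which way has charge moved between the partners? Partner A has given up 0.12 e of charge at the transition state, and partner B has taken up 0.12 e of charge at the transition state.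

That leaves the question of how far the bonds have come. Along the path the bonds change in one stage. The two new bonds show a C3-C5 bond order of 0.22 at the transition state and a C1-C4 bond order of 0.16. Beside them stand a C5-C4 bond order of 2.50 and an N7-C1 bond order of 1.51. C3-C5 has covered 20% of the way to its product bond order, and C1-C4 has covered 16% of the way to its product bond order. On average the two forming bonds stand at 18% of their change in bond order. The blind forecast that the transition state would be early holds: the transition state is early.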